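The bonds to be made and broken are read from the reaction as drawn: `[N-:1]=[N+:4]=[O:3].c1ccc(C[C:8]#[CH:2])nc1>>c1ccc(C[c:8]2[n:1][n:4][o:3][cH:2]2)nc1`. The step drawn here, read from left to right, is a 1,3-dipolar cycloaddition of nitrous oxide to an alkyne.

Two bonds are new on the product side: O3-C2 and N1-C8. Each joins one end of a three-atom chain to one carbon of a triple bond. No link between two atoms is cut outright on the way to the product as drawn. Nitrous oxide is drawn with N4 in the middle of the chain, a double bond on either side of it, a positive formal charge on N4 and a negative formal charge on N1. The other molecule is a pyridine with a methylene group on the ring carbon next to the ring nitrogen, and this methylene group carries the triple bond C2-C8 of a terminal alkyne. At the reacting carbons, C2 bears one hydrogen and C8 bears the methylene group. The product is one neutral molecule, in which the methylene group links the pyridine to a new ring of five atoms. Oxygen O3 and the two nitrogens stand in that ring beside the two former alkyne carbons. O3-N4 drops to a single bond. C2-C8, triple in the alkyne, stands as a bond of the new ring, and the hydrogen stays on C2 as the only substituent there.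

Throughout this class two molecules become one; both reaction energies are differences between the separate, relaxed molecules of the two sides, product side less reactant side; a single level serves throughout, B3LYP-D3(BJ)/def2-SVP in the gas phase, for geometries and harmonic frequencies too; each species counts as an ideal gas at 1 atm, 298.15 K. A correction of +14.9 kcal/mol leads from this step's reaction energy of -45.6 kcal/mol in electronic energy to -30.7 kcal/mol in free energy. The entropy term alone comes to +12.4 kcal/mol: the product is one molecule where two moved and turned freely, and that motion is now vibration; the rest of the correction, +2.5 kcal/mol, is zero-point energy and thermal enthalpy. Over 22,021 computed steps of every class in which two molecules become one (up to 28 non-hydrogen atoms), +18.1 kcal/mol is the median correction, and from +16.1 kcal/mol to +19.7 kcal/mol lie four in five; so a step of no known class is estimated by its electronic reaction energy plus 18.1 kcal/mol, with 2.0 kcal/mol as the margin. That count is mostly of cycloadditions, though, and a whole class of any kind can lie outside its margin, often at about 15 kcal/mol. Counting this class alone, 56 steps give a median correction of +15.6 kcal/mol, four in five between +14.5 kcal/mol and +16.6 kcal/mol; this step's own correction lies inside that range. For a further step of the class: add 15.6 kcal/mol to its electronic reaction energy to obtain the one in free energy; margin 1.1 kcal/mol, that range's farthest reach from its median; the two margins come from how far the corrections scatter; the error of the level itself is in neither. Here the rule by the count of molecules yields -27.5 kcal/mol and the calculation -30.7 kcal/mol: a gap of 3.2 kcal/mol, outside that rule's margin of 2.0 kcal/mol. By the class's rule the estimate is -45.6 kcal/mol plus 15.6 kcal/mol, or -30.0 kcal/mol: a gap of 0.7 kcal/mol to the computed -30.7 kcal/mol, inside that rule's margin of 1.1 kcal/mol; here the class's rule comes nearer.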